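`[Au+:5]<-1(<-[C:3](#[C:4]1C)c1cn([C@H]2CO[C@H]([C@@H](C2)O)CO)c(=O)nc1[NH2:2])<-[P:1](c1ccccc1-c1ccccc1)(C(C)(C)C)C(C)(C)C`

A: The pyrimidinone ring with its carbonyl, the saturated oxygen-containing ring on its nitrogen with a hydroxyl and a hydroxymethyl arm, the methyl on C4, and P1 on Au5 all come through the step untouched. Here it is: `[Au+:5]<-1(<-[C:3](#[C:4]1C)c1cn([C@H]2CO[C@H]([C@@H](C2)O)CO)c(=O)nc1[NH2:2])<-[P:1](c1ccccc1-c1ccccc1)(C(C)(C)C)C(C)(C)C>>[Au:5]([C:3]1c2cn([C@@H]3C[C@H]([C@H](CO)OC3)O)c(=O)nc2[NH2+:2][C:4]=1C)<-[P:1](C(C)(C)C)(c1ccccc1-c1ccccc1)C(C)(C)C`

B: What sits on the metal?

A: In the starting complex Au5 bears a biphenylyl di-tert-butylphosphine. Arrows mark ligand atoms that lend electrons to the metal, and arrows from neighbouring carbons stand together for one side-on hold. C3 and C4 sit on Au5 that way, as an alkyne joined at C3 to the pyrimidinone.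

B: Coordinates and energies were computed with OrbMol v2, a neural network potential. Which atoms move?

A: As drawn, C4-N2 forms, and Au5-C4 breaks. N2 is the amino nitrogen on the ring carbon beside the one carrying C3.

B: The step is the closure of a five-membered ring by a neighbouring heteroatom on a gold-bound alkyne. The new ring holds C3, C4, N2 and the shared ring carbons, and it ends fused to the pyrimidinone. Au5 stays on C3, and N2 keeps both its hydrogens and carries the positive charge in the end drawing. What does the calculation count as the system?

A: The complex holds one positive charge in all, with no counterion. This is a single step of the cycle, from a complex treated as already formed.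

B: How does Au5 let go of C4?

A: Au5-C4 is 2.27 Å at the start, 2.87 Å at the saddle point and 3.11 Å at the end. At the start Au5-C3 is 2.30 Å, at the saddle point 2.10 Å, at the end 2.06 Å. The angle Au5-C3-C4 reads 115° at the transition state, against 73° at the start and 132° at the end.

B: And how does the new link take shape, and what happens to the alkyne?

A: C4-N2 goes from 2.20 Å in the transition state to 1.53 Å at the end. At the transition state C3-C4 is 1.27 Å; it is 1.23 Å at the start and 1.33 Å at the end.

B: Does the phosphine stay in line with the carbon on the far side of gold?

A: Au5-P1 runs from 2.33 Å through 2.32 Å in the transition structure to 2.33 Å. At the transition state the angle P1-Au5-C3 is 174°, at the end 175°. OrbMol v2 was fitted to ωB97M-V/def2-TZVPD.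

B: What does the climb cost?

A: Gas-phase electronic energy is meant, measured from the first minimum; electronic energies were corrected by a small network taught on related steps at ωB97M-V/def2-TZVPD. The path crosses a saddle point 23.0 kcal/mol above the start. The path began from one initial conformer.

B: And where does it come down?

A: The step ends 6.0 kcal/mol above its start, leaving a barrier of 17.0 kcal/mol for the way back.

B: Is any term missing from those figures?

A: Zero-point energy is left out of the electronic energies.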